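`C[N+:1](=[CH2:5])[CH-:9]/[CH:7]=[C:6](/c1cccnc1)[CH3:4]`

In the reactant, C6 carries a methyl group, made up of C4 and its hydrogens including H4, as well as a pyridine ring, and a double bond joins C6 to C7. N1 carries a methyl group of its own, a double bond to the methylene carbon C5, and a single bond to C9, and C9 is bonded to C7. The reaction as drawn is `C[N+:1](=[CH2:5])[CH-:9]/[CH:7]=[C:6](/c1cccnc1)[CH3:4]>>C[N:1]([CH3:5])/[CH:9]=[CH:7]\[C:6](c1cccnc1)=[CH2:4]`. The step drawn here, read from left to right, is a [1,6] shift of hydrogen from a methyl group, cis to the dipole on the far carbon of the vinyl group, to the methylene end of a vinyl azomethine ylide, giving an N-methyl-1-aminodiene. In the reactant, the formal positive charge stands on N1 and the formal negative charge on the neighbouring atom C9, which bears one hydrogen. The two carbons that exchange H4 are C4 and C5: the H4-C4 bond breaks and the H4-C5 bond forms. The product `[CH2:4]=[C:6](/[CH:7]=[CH:9]\[N:1](C)[CH3:5])c1cccnc1` bears no formal charges. In it, C5 is a methyl group on N1, and N1-C5 drops to a single bond. C4 is a methylene end, and C4-C6 rises to a double bond. C7-C9 rises to a double bond, and C6-C7 drops to a single bond. Harmonic frequencies, geometries and energies all come from B3LYP-D3(BJ)/def2-SVP, gas phase; both barriers are heights above the reactant at its lowest located minimum; throughout this class one molecule passes through the saddle point. Vibrations keep half a quantum each even at absolute zero: the zero-point energy; its change on the way to the saddle point goes into the barrier. For this step the calculation gives 6.4 kcal/mol in electronic energy and 4.6 kcal/mol with zero-point energy: its correction is -1.8 kcal/mol. The median of the corrections over 127 counted steps of this class is -1.6 kcal/mol; between -2.1 kcal/mol and -1.2 kcal/mol lie four of five; the step told here lies inside that range. The electronic barrier of a further step, lowered by 1.6 kcal/mol, estimates the barrier with zero-point energy; the margin, 0.5 kcal/mol, was enough for at least four in five counted steps. For this step the median correction gives 4.8 kcal/mol, the computed barrier 4.6 kcal/mol: a gap of 0.2 kcal/mol, inside the margin.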